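What happens at the atoms of this ketene and alkyne step, and what margin do I keep on a further step of its class?

Let us start with the groups at the reacting atoms, in the step as drawn: on the left stand the ketene `C[C:4](C)=[C:3]=O` and the alkyne `FC(F)[C:5]#[CH:9]`, and on the right stands the cyclobutenone `C[C:4]1(C)[C:3](=O)[C:5](C(F)F)=[CH:9]1`. As drawn, from left to right, this step is a [2+2] cycloaddition of a ketene with an alkyne to a cyclobutenone.

In the ketene, C4 carries two methyl groups and is doubly bonded to C3, and C3 carries the oxygen through a second double bond. In the alkyne, C5 carries the difluoromethyl group, whose carbon, with its two fluorines and one hydrogen, stands next to the reacting atoms. C9, the other end of the triple bond, carries a hydrogen. The product is a ring of four carbons with a ketone group on one of them. Two new bonds stand on the product side: C4-C9 forms, linking the dimethyl carbon of the ketene to the hydrogen-bearing end of the alkyne, and C3-C5 forms, linking the carbonyl carbon to the carbon with the difluoromethyl group. As drawn, no bond is broken outright. C4-C3 drops to a single bond, and C5-C9, triple in the alkyne, is the double bond of the ring.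

The energies are electronic, in the gas phase; one set of geometries, optimised at B3LYP-D3(BJ)/def2-SVP, serves both levels; each reaction energy is taken between the separate, relaxed molecules of the two sides. The reaction energy of this step is -43.0 kcal/mol at B3LYP/def2-SVP, -48.4 kcal/mol at B3LYP-D3(BJ)/def2-SVP: the reaction energy shifts by -5.4 kcal/mol. Over 76 counted steps of this class, the median shift is -5.5 kcal/mol, with eight of ten between -7.5 kcal/mol and -4.1 kcal/mol; this step is among those counted and lies inside that span. For a further step of this class, the class's rule gives its reaction energy at B3LYP-D3(BJ)/def2-SVP as the one at B3LYP/def2-SVP less 5.5 kcal/mol, with a margin of 2.0 kcal/mol, as far as that span reaches from the median; it is the shift's spread that the margin measures: how near either level comes to the true value is another matter. Applied to this step, the rule turns -43.0 kcal/mol into -48.5 kcal/mol (less 5.5 kcal/mol); the value computed at B3LYP-D3(BJ)/def2-SVP is -48.4 kcal/mol; the difference, 0.1 kcal/mol, is inside the margin.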